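A phenyl group and a para-nitrophenyl group sit on the ring of the starting material, and a carbonyl group sits in the ring beside the nitrogen that carries the para-nitrophenyl group, as the drawn step has it: `O=[N+]([O-])c1ccc(-[n:4]2[c:7](=O)[o:3][c:1](-c3ccccc3)[n:5]2)cc1>>O=[C:7]=[O:3].O=[N+]([O-])c1ccc([N-:4][N+:5]#[C:1]c2ccccc2)cc1`. As drawn, from left to right, this step is a loss of carbon dioxide from a 1,3,4-oxadiazol-2(3H)-one to a nitrile imine. The starting material `O=[c:7]1[o:3][c:1](-c2ccccc2)[n:5][n:4]1-c1ccc([N+](=O)[O-])cc1` is a single molecule with a ring of five atoms: N4, C7, O3, C1 and N5, with N5 joined back to N4. C7 is the carbonyl carbon, with a double bond to an oxygen outside the ring. C1 carries the phenyl group and has a double bond to N5. O3 is the ring oxygen and bridges C1 and C7, so each ring carbon has two ring neighbours that are not carbon: O3 and N5 at C1, O3 and N4 at C7. N4 carries the para-nitrophenyl group, with the nitro group para to N4 on the benzene ring. N5 bears no group beyond its two ring neighbours. Two ring bonds break in this step: C1-O3 and N4-C7. No bond to either aryl group changes, and the nitrogen-nitrogen bond stays in place. C7-O3 rises to a double bond, so C7 leaves with O3 and the carbonyl oxygen as carbon dioxide. The other product, `O=[N+]([O-])c1ccc([N-:4][N+:5]#[C:1]c2ccccc2)cc1`, is an open chain with a new triple bond C1-N5; C1 keeps the phenyl group, N5 carries a formal positive charge, and N4 carries a formal negative charge beside its para-nitrophenyl group. Counted from the reactant at its lowest located minimum: electronic energies, gas phase, geometries from B3LYP-D3(BJ)/def2-SVP throughout. This step's barrier reads 52.3 kcal/mol at B3LYP-D3(BJ)/def2-SVP and 58.8 kcal/mol at ωB97M-V/def2-TZVP, a move by +6.5 kcal/mol. For that change the class's median is +5.6 kcal/mol over 54 steps computed alike; eight of ten lie between +5.1 kcal/mol and +6.7 kcal/mol; this step lies inside that span. Add the class's median to a barrier at B3LYP-D3(BJ)/def2-SVP: in eight of ten or more of these steps the sum lay within 1.1 kcal/mol of the barrier at ωB97M-V/def2-TZVP; on a next step of the class allow for as much. On this step itself 52.3 kcal/mol with the median added gives 57.9 kcal/mol, 0.9 kcal/mol from the 58.8 kcal/mol at ωB97M-V/def2-TZVP: within that allowance; with nothing added the two barriers lie 6.5 kcal/mol apart; this step is one of the 54 steps counted.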